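What exactly changes in this molecule between the left side and the right side of the step?

Start with the groups at the reacting atoms, as drawn: the left side is the dihydrofuran `C[Si](C)(C)C[C@H:3]1O[CH2:8][CH:2]=[CH:5]1`, whose ring carbon C3 bears a trimethylsilylmethyl group and one hydrogen, H3, while the ring carbon C8 bears two hydrogens, one of them named H8. The right side holds two molecules, the substituted furan `C[Si](C)(C)C[c:3]1o[cH:8][cH:2][cH:5]1` and dihydrogen `[H][H]`.

As drawn, from left to right, this step is a loss of dihydrogen from a five-membered ring (a 1,4-elimination across the ring).

Each of C3 and C8 also carries the ring oxygen. The ring double bond of the reactant is C5-C2, with C5 bonded to C3 and C2 bonded to C8.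

Take the hydrogens next. The H3-C3 bond breaks, and so does the C8-H8 bond. The one new bond to hydrogen is H3-H8, and that bond is the whole of the second product.

Now look at the ring carbons on the product side. C5-C2 drops to a single bond. C3-C5 rises to a double bond, and C2-C8 rises to a double bond as well. The reactant's ring has one carbon-carbon double bond as drawn, and the furan ring has two.

C3 is the one stereocentre drawn in the reactant. On the product side it carries no hydrogen, and the furan has no stereocentre.

Both reaction energies are differences between the separate, relaxed molecules of the two sides, product side less reactant side; the level is B3LYP-D3(BJ)/def2-SVP in the gas phase, for geometries and harmonic frequencies too; the class is one in which one molecule becomes two. This step's reaction energy is 10.5 kcal/mol in electronic energy and 2.5 kcal/mol with zero-point energy: a correction of -8.0 kcal/mol. Zero-point energy is what vibrations hold even at absolute zero; one molecule ends as two, so some vibrations have turned into free motion, and the product side holds less zero-point energy. Over 8,144 computed steps of every class in which one molecule becomes two (up to 24 non-hydrogen atoms), around a median of -3.8 kcal/mol, four in five of the corrections lie from -5.0 kcal/mol to -2.4 kcal/mol; without a class to go by, the estimate is the electronic reaction energy less 3.8 kcal/mol, give or take 1.4 kcal/mol. For the 210 steps counted in this class alone the correction has a median of -7.7 kcal/mol and spans -8.9 kcal/mol to -7.6 kcal/mol in four cases of five; this step's own correction lies inside that range. For a further step of the class: take 7.7 kcal/mol off its electronic reaction energy to obtain the one with zero-point energy; margin 1.2 kcal/mol (how far that range reaches from its median); both margins are on the correction between the two kinds of energy, neither on the level's own error. On this step, by the count of molecules alone, 10.5 kcal/mol less 3.8 kcal/mol gives 6.7 kcal/mol, 4.2 kcal/mol from the computed 2.5 kcal/mol: outside the count's margin of 1.4 kcal/mol. With the class's median instead, 10.5 kcal/mol less 7.7 kcal/mol makes 2.8 kcal/mol, 0.3 kcal/mol away from the computed 2.5 kcal/mol, inside the class's margin of 1.2 kcal/mol; on this step the class's rule is the closer of the two.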